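Notes to self, this step: `C[C:1]#[N+:5][N-:3]/[C:9](C)=[N:8]/c1ccccc1F>>C[c:1]1[n:5][n:3][c:9](C)[n:8]1-c1ccccc1F`. As drawn, from left to right, this step is a ring closure of an N-imidoyl nitrile imine to a 4H-1,2,4-triazole. One bond has to be made, C1-N8, and none has to be broken outright; the other changes are in bond multiplicity along the chain. The reactant is an open chain that starts at C1, which carries a methyl group and is triple-bonded to N5. N5 carries the formal positive charge, and its neighbour N3 carries the formal negative charge, which makes this three-atom stretch the nitrile imine part. N3 is singly bonded to C9, which carries the second methyl group and is double-bonded to N8. N8 ends the chain and carries the aryl group, a phenyl ring with one fluorine ortho to the carbon attached to N8. C1 and N8 are the two ends of the chain, so the new bond joins them. In the product, C1-N8 closes a neutral five-membered ring. C1-N5 is a double bond there, N3-C9 rises to a double bond, and C9-N8 drops to a single bond. N8 now bears three single bonds: to C1, to C9 and to the aryl carbon. In this class one molecule passes through the saddle point; level, geometries and harmonic frequencies: B3LYP-D3(BJ)/def2-SVP; an ideal gas, 298.15 K, 1 atm; barriers count from the reactant at its lowest located minimum. A free energy of activation holds more than the electronic barrier: the changes in zero-point energy and thermal enthalpy, and the entropy change times minus the temperature. In free energy the barrier of this step reads 6.4 kcal/mol, in electronic energy 4.9 kcal/mol: they differ by the correction, +1.5 kcal/mol. The class is counted over 33 steps: their median correction is +0.7 kcal/mol, and four in five of them fall between +0.4 kcal/mol and +1.2 kcal/mol; the step told here lies over that range. The rule to carry over: electronic barrier plus 0.7 kcal/mol gives the barrier in free energy, within 0.5 kcal/mol for at least four in five counted steps. Applied here the rule yields 5.6 kcal/mol, the calculation 6.4 kcal/mol; that leaves 0.8 kcal/mol, which is outside the margin.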